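What barrier comes out for `c1(cn(nn1)-c1ccncc1)CC[CH2:5]OS(c1ccc(cc1)C)(=O)=O.C1(=O)[N:7](C(c2ccccc21)=O)[O:1]>>c1cnccc1-n1nnc(c1)CC[CH:5]OS(=O)(=O)c1ccc(cc1)C.c1ccc2C(=O)[N:7]([OH:1])C(=O)c2c1`, and how close does a forecast from the structures alone come to it?

On first sight of these structures the forecaster thought the exchange of bonds should be unfavourable. This is a hydrogen atom transfer to the phthalimide N-oxyl radical. The forecaster had the drawings, the changing bonds, the method and what was asked, and no number.

The forecaster expected the H5-O1 bond to be fairly weak, with the oxyl radical stabilised and its nitrogen carrying two electron-poor acyl groups. It thought the C5-H5 bond would be fairly strong. The forecaster reasoned that the sulfonate oxygen would give the radical at C5 only modest lone-pair stabilisation.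

Polarity was expected to work against the step as well. The forecaster pictured the oxyl radical as electrophilic and drawn to hydridic hydrogens. It reasoned that the sulfonate group would pull electron density from C5 and leave H5 less hydridic. The transition state should therefore get little stabilisation from charge transfer. The forecaster also reasoned that contacts holding the partners together might be partly lost when they reoriented to bring O1 to H5. The forecaster argued that this loss would raise the barrier slightly. The forecaster concluded on one figure for the barrier.

The forecaster reasoned that an uphill step should have a late transition state. It expected H5 to sit closer to O1 than to C5 in absolute distance, and it expected C5-H5 to be clearly stretched. It reasoned that oxygen-hydrogen bonds should be shorter by nature.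

Now the calculation. Both energies and geometries were obtained with the neural network potential OrbMol v2. The potential imitates ωB97M-V with def2-TZVPD. Every electronic energy holds a correction from a small network trained on similar steps at the potential's target DFT level. Gas-phase electronic energy is meant, measured from the complex of the two partners.

The balance between reactants and products comes out as a 15.9 kcal/mol reaction energy from start to end of the path, where the products lie together as one complex. Next comes the height the step must reach. The calculation gives an activation barrier of 27.6 kcal/mol. The blind guess of 20.0 kcal/mol for the barrier turned out 7.6 kcal/mol too low. The start is one located arrangement of the partners, in one conformer, which need not be the lowest.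

Let us look inside the oxyl partner. The structures have N7-O1 of length 1.25 Å at the start of the path, N7-O1 measuring 1.33 Å at the saddle point and N7-O1 measuring 1.37 Å at the product end of the path.

Turn to the carbon side of the transfer. The computed geometries have C5-H5 at 1.09 Å at the reactant end and C5-H5 measuring 1.37 Å at the transition state. The guess of 1.33 Å for C5-H5 came out 0.04 Å too short.

That leaves the oxygen side, where the new bond forms. Here the optimised structures have an H5-O1 separation of 0.97 Å in the path's last minimum, set beside an H5-O1 length of 1.17 Å at the saddle point. The guess of 1.19 Å for H5-O1 came out 0.02 Å too long. Zero-point energy is not part of the electronic energies, and a hydrogen moves in this step. Not drawn is a hydrogen bond at the transition state and at the end, from H5 to an oxygen (one bond from C5).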